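`NC(=O)[C:4]([CH2:2][O:5][CH:1]=[CH2:6])=[CH2:3]`

An amide group sits on C4 of the reactant `NC(=O)[C:4]([CH2:2][O:5][CH:1]=[CH2:6])=[CH2:3]`, the central carbon of a three-carbon unit whose other two members are C2 and C3. C4 bears no hydrogen: its three neighbours are the amide carbon, the methylene carbon C2 and the terminal methylene carbon C3, to which it is drawn with a double bond. The nitrogen of the amide group carries two hydrogens, and neither this nitrogen nor the carbonyl oxygen is among the reacting atoms. C2 is bonded to the ether oxygen O5, and O5 in turn to C1, which carries one hydrogen and a double bond to the terminal methylene carbon C6. Read along the chain, the six reacting atoms run C6, C1, O5, C2, C4, C3, with an unsubstituted methylene at each end and the amide group on the fifth atom counted from C6. Neither reactant nor product holds a ring.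

The new bond C6-C3 forms between the two chain ends, and O5-C2 breaks in the middle of the chain. At the transition state the reacting atoms form a ring of six atoms in a chair shape. In the same step C1-O5 rises to a double bond and C2-C4 rises to a double bond. C6-C1 drops to a single bond, and C4-C3 drops to a single bond.

The product `[CH2:2]=[C:4]([CH2:3][CH2:6][CH:1]=[O:5])C(N)=O` is an open chain with an aldehyde group at one end: C1, still bearing its hydrogen, is the aldehyde carbon and O5 its oxygen. C6 and C3, once the chain ends, are two adjacent methylene groups linking C1 to C4. The amide group stays on C4, which now carries the terminal methylene carbon C2 through a double bond.

55 reactions that we have computed ourselves make up a card of this reaction's class: each, as drawn, a Claisen-type [3,3]-sigmatropic rearrangement of an allyl vinyl or allyl aryl ether, sulfide or amine, each with a path that joins its two ends; all of them are computed here along the path that passes through a chair-shaped saddle point, and start from a 5-substituted allyl vinyl ether. Energies are electronic energies at ωB97M-V/def2-TZVP//B3LYP-D3(BJ)/def2-SVP in the gas phase; a barrier counts from the minimum at the reactant end of the path. On the card the middle eight tenths of the barriers run from 26.8 kcal/mol to 32.8 kcal/mol, around a median of 30.3 kcal/mol. As an estimate for a member left out, the median of the others has a mean absolute error of 1.9 kcal/mol; for 62% of the members it lies within two kcal/mol. This reaction's own estimate, made without it, is 30.4 kcal/mol. The calculation gives a barrier of 30.1 kcal/mol. Among the card's barriers this one lies inside the span that holds eight of ten. At 0.3 kcal/mol too high, the estimate's miss is smaller than the card's mean error of 1.9 kcal/mol. At the saddle point, C6-C3: between 2.24 Å and 2.38 Å in eight of ten of the card's reactions, 2.32 Å by the card's estimate, 2.36 Å in the calculation; O5-C2: between 1.82 Å and 1.93 Å in eight of ten of the card's reactions, 1.90 Å by the card's estimate, 1.92 Å in the calculation. Judged by how far the bond changes have come, the transition state is central.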